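The forecaster thought of an ion pair at first sight of the structures: `c1cc(-n2c3nc(/[NH+:6]=[C:2](\C)c4ccc(cc4)F)c(C(=O)N)cc3c(n2)C)ccc1.[c:8]1([cH:3]cc[nH:1]1)C.c1ccc(OP(=O)(Oc2ccccc2)[O-])cc1>>c12c(C)nn(-c3ccccc3)c2nc(c(c1)C(=O)N)[NH:6][C@@:2]([C@H:3]1C=C[NH+:1]=[C:8]1C)(C)c1ccc(cc1)F.c1ccccc1OP(Oc1ccccc1)([O-])=O`.

In kind, the step is an addition of an indole or pyrrole to an iminium ion, with a phosphate beside both.

C2 is bonded to N6, to a methyl group and to the fluorophenyl ring. C3 is a ring carbon of the pyrrole and stands next to C8, which bears the methyl group. In the drawn product C2-C3 is a new bond and C2-N6 has dropped to a single bond. On the pyrrole side C3-C8 has dropped to a single bond and C8-N1 has risen to a double bond. The formal positive charge stands on N6 in the reactant and on N1 in the product.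

The forecaster argued that several features should raise the barrier. It thought that C2 would be stabilised by conjugation with its aryl ring and would be hard to reach. The forecaster reasoned that attack through C3 would give a less delocalised cation than attack through the alpha carbon. It also expected the pyrrole ring to pay a price for its disrupted ring system. The forecaster assumed that the phosphate would bind the proton on N6 very strongly and that activating the electrophile would carry a cost. The forecaster reasoned that the anion could bridge both nitrogen-hydrogen groups and offset part of that cost. The forecaster judged that the electron-poor pyridine ring on N6 would help as well. The forecaster concluded that these costs and offsets would settle on one committed value for the barrier. The forecaster expected an endothermic step with a somewhat late transition state. The forecaster judged that C2-C3 at the saddle should sit at a distance typical of cation-arene additions.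

Turning to the calculation, counting starts at the minimum at the start of the path, with gas-phase electronic energy, where nothing else is named; in that minimum the molecules form one complex.

The source of both energies and geometries is a neural network potential, OrbMol v2.

For this addition the calculation gives a barrier of 18.9 kcal/mol, and the blind guess of 19.0 kcal/mol for the barrier lay 0.1 kcal/mol too high. This step carries a 6.8 kcal/mol reaction energy, from the first minimum to the last, where the products stay together as an ion pair. The path was followed from a single initial conformer.

The next question concerns the bonds themselves. Wiberg bond orders are those of GFN2-xTB. The saddle point has a bond order of 0.36 for C2-C3 at the transition state and a bond order of 1.26 for C2-N6. The pyrrole ring carries a bond order of 1.25 for C3-C8 and a bond order of 1.41 for C8-N1.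

The new bond appears in the optimised structures with C2-C3 at 1.59 Å at the product end of the path. The saddle point has C2-C3 at 2.14 Å at the transition state, and the forecast of 2.08 Å for C2-C3 lay 0.06 Å too short. The potential mimics ωB97M-V/def2-TZVPD. To match DFT on similar steps, the energy of the saddle point was raised by four tenths of a kcal/mol.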